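The forecaster reasoned from the two separated charges it saw in this drawing: `CC[N@@H+:2](C[C@@H](O)[C@H](c1ccccc1)n1c(=O)n(C(C)C)c2ccc(F)cc21)[C@@:5](Oc1ccccc1)(OC(C)(C)C)[O-:10].c1[nH:1][c:3](ccc1)=[O:11]>>[OH:10][C@:5](Oc1ccccc1)(OC(C)(C)C)[N:2](C[C@H]([C@H](c1ccccc1)n1c2c(ccc(F)c2)n(c1=O)C(C)C)O)CC.c1cc[c:3]([OH:11])[n:1]c1`.

The drawing shows a proton relay by way of 2-pyridone which converts a zwitterionic tetrahedral adduct into the neutral form.

Let us read the board slowly. In the substrate, N2 carries H2 and the formal positive charge, and C5 carries O10 with the formal negative charge. C5 also bears a phenoxy group and a tert-butoxy group, and N2 and C5 are bonded to each other. In the pyridone, a six-membered ring, N1 carries H1 and C3 carries O11. We mark four drawn changes on the board: O10-H1 forms, H2-O11 forms, N2-H2 breaks and N1-H1 breaks. In the products, N2 is a neutral nitrogen, O10 is a hydroxyl oxygen, and O11 is the hydroxyl oxygen on a pyridine ring.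

Now back to the forecaster's line of thought. It reasoned that the charged adduct should be very high in energy in the gas phase. It expected the loss of that charge separation to release a great deal of energy. The forecaster judged that little reorganisation should be needed beyond compressing the two proton bridges. It reasoned that the alkoxide at O10 should be the stronger driving force. The forecaster expected H1 to be largely delivered to O10 at the saddle. Charge gathering on O11 should then pull H2 from N2. The forecaster expected N2-H2 to be stretched but clearly retained at the saddle point.

Now we turn to the calculation. OrbMol v2 (a neural network potential) yielded both energies and geometries. Counting starts at the path's first minimum, with gas-phase electronic energy; at the start of the path the molecules lie together as one complex. For the step as a whole, the calculation shows a reaction energy of 0.7 kcal/mol, from one end of the path to the other, with the products still together as one complex. At this level, from complex to complex, the large release of energy that the forecaster expected does not appear. The climb comes out as a 7.0 kcal/mol barrier. The blind guess of 3.0 kcal/mol for the barrier proved 4.0 kcal/mol too low. The barrier counts from one conformer and arrangement of the partners, and a lower one is not ruled out.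

With the energies on the board, we look at the transition state itself. GFN2-xTB yielded the Wiberg bond orders. We take the pyridone nitrogen next. The reactant has N1-H1 of length 1.04 Å at the path's reactant end, and the saddle point has an N1-H1 length of 1.38 Å at the saddle. That same structure carries an N1-H1 bond order of 0.34.

Now O11 and its new partner. The product has H2-O11 of length 1.00 Å at the end of the path. The saddle point has H2-O11 of length 1.46 Å in the transition state and an H2-O11 bond order of 0.21.

Two carbon-oxygen bonds belong on the board as well. The saddle point shows a C5-O10 bond order of 1.13 and an O11-C3 bond order of 1.37.

We come to the oxygen of the adduct. The product has O10-H1 at 0.99 Å at the path's end. The saddle point has an O10-H1 bond order of 0.53 at the saddle and O10-H1 measuring 1.14 Å at the transition state. The forecast of 1.10 Å for O10-H1 ended up 0.04 Å too short.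

We turn to N2. The reactant has N2-H2 measuring 1.05 Å in the path's first minimum. The saddle point has an N2-H2 bond order of 0.67 in the transition state and N2-H2 measuring 1.11 Å in the transition structure. The guess of 1.18 Å for N2-H2 ended up 0.07 Å too long. The potential mimics ωB97M-V with def2-TZVPD. A fit to DFT on related steps lowered the energy of the saddle point by three tenths of a kcal/mol. Electronic energies hold no zero-point energy, while a hydrogen moves in this step.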